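What does the step `COC(=O)C[c:2]1[n:8][n:11][cH:7][n:3][n:10]1.C[C:6]#[CH:5]>>COC(=O)C[C@:2]12[N:8]=[N:11][C@H:7]([N:3]=[N:10]1)[CH:5]=[C:6]2C` make of its two molecules, bond by bond?

On the left, C2 of `COC(=O)C[c:2]1[n:8][n:11][cH:7][n:3][n:10]1` carries a methylene group that leads on to a methyl ester, and C7 carries a hydrogen; in `[CH:5]#[C:6]C`, which is propyne, C6 carries a methyl group and C5 a hydrogen. The first of these molecules is a six-membered ring of four nitrogens and two carbons, C2 and C7.

As drawn, from left to right, this step is a Diels-Alder reaction of an azine with an alkyne.

The product `COC(=O)C[C@:2]12[N:10]=[N:3][C@H:7]([CH:5]=[C:6]1C)[N:11]=[N:8]2` is one bicyclic molecule that holds every atom of both partners. C2 and C7 are its bridgeheads, linked by three bridges of two atoms each: N8 and N11, N10 and N3, C6 and C5. Two bonds form: C2-C6 joins the two carbons that bear the carbon substituents, and C7-C5 joins the two carbons that bear hydrogen. No link between labelled atoms is gone on the product side. In the old ring, C2-N8, C2-N10, N11-C7 and N3-C7 each drops to a single bond, N8-N11 rises to a double bond, and N10-N3 rises to a double bond. C6-C5, a triple bond in propyne, is a double bond in the product.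

Each reaction energy is taken between the separate, relaxed molecules of the two sides; one set of geometries, optimised at B3LYP-D3(BJ)/def2-SVP, serves both levels; the comparison is of electronic energies in the gas phase. This step's reaction energy is -31.5 kcal/mol at B3LYP/def2-SVP and -40.6 kcal/mol at B3LYP-D3(BJ)/def2-SVP; that is a shift of -9.1 kcal/mol. In this class, with 182 steps counted, shifts run from -11.0 kcal/mol to -6.9 kcal/mol in eight cases of ten, with a median of -8.8 kcal/mol; this step, one of those counted, lies inside that span. As to a further step of the class, the class's rule gives that step's reaction energy at B3LYP-D3(BJ)/def2-SVP as the one at B3LYP/def2-SVP less 8.8 kcal/mol, allowing 2.2 kcal/mol, as far as that span reaches from the median; that margin is on the change of level alone. On this step: -31.5 kcal/mol less 8.8 kcal/mol gives -40.3 kcal/mol; at B3LYP-D3(BJ)/def2-SVP the calculation gives -40.6 kcal/mol, 0.3 kcal/mol away, inside the margin; if the 8.8 kcal/mol is left out, the gap comes to 9.1 kcal/mol.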